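In `CC(C)[C:8]#[N+:2][O-:9].CN(C)C(=O)[C:4]#[N:1]>>CC(C)[c:8]1[n:2][o:9][c:4](C(=O)N(C)C)[n:1]1` you have to make two bonds, C8-N1 and O9-C4, and you have to turn the triple bonds C8-N2 and N1-C4 into bonds of a ring. As drawn, from left to right, this step is a 1,3-dipolar cycloaddition of a nitrile oxide to a cyano group.

What are the two molecules? On the left you see the nitrile oxide: C8 carries an isopropyl group and is triple-bonded to N2, N2 carries the positive formal charge, and O9, bonded to N2, carries the negative one. The three atoms C8, N2 and O9 form a chain, with C8 and O9 as its ends. And the partner? Its cyano group offers C4 and N1, and C4 is joined to the carbonyl carbon of a dimethylamide group.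

What is new in the product? You now have a five-membered ring made of C8, N2, O9, C4 and N1, and it carries no formal charges. In that ring, C8 bears the isopropyl group and C4 bears the dimethylamide group.

On geometries from B3LYP-D3(BJ)/def2-SVP throughout: electronic energies in the gas phase, with barriers from the separated molecules. From B3LYP-D3(BJ)/def2-SVP to B3LYP-D3(BJ)/def2-TZVP this step's barrier goes from 6.4 kcal/mol to 9.4 kcal/mol: by +3.0 kcal/mol. Computed alike, 67 steps of its class show a median move of +2.6 kcal/mol; eight of ten are found in the span from +1.9 kcal/mol to +3.4 kcal/mol: this step lies inside that span. The B3LYP-D3(BJ)/def2-TZVP barrier of a next step computed alike is estimated from its B3LYP-D3(BJ)/def2-SVP barrier by adding the class's median, and 0.8 kcal/mol is the allowance: of the steps counted, eight of ten or more bear that out. With no median added, this step's two barriers, 6.4 kcal/mol and 9.4 kcal/mol, are 3.0 kcal/mol apart; once the median is added the distance is 0.4 kcal/mol (the sum: 9.0 kcal/mol): within the allowance. The 67 steps counted do not include this step.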